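`FC(F)(F)c1cccc([C:3]2=[CH:2][CH2:4][N:7]=[N:6][CH2:5]2)c1`

Methylene groups sit on both nitrogen atoms of the reactant: C4 on N7 and C5 on N6. An aryl ring sits on C3, the carbon next to C5, and carries a trifluoromethyl group meta to C3. C2, the carbon next to C4, bears one hydrogen. The step as drawn is `FC(F)(F)c1cccc([C:3]2=[CH:2][CH2:4][N:7]=[N:6][CH2:5]2)c1>>FC(F)(F)c1cccc([C:3]([CH:2]=[CH2:4])=[CH2:5])c1.[N:7]#[N:6]`. As drawn, from left to right, this step is a retro-Diels-Alder loss of dinitrogen from a 3,6-dihydropyridazine to a diene.

What is each molecule? The reactant is a six-membered ring of four carbons and two nitrogens, and the two nitrogens are adjacent and joined by a double bond. Its other double bond joins C2 and C3. The product side holds two separate molecules: an open-chain diene bearing the aryl ring, and dinitrogen, two atoms joined by a triple bond.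

Which bonds are gone, and which are new? C4-N7 breaks and C5-N6 breaks, so the ring opens and N6 and N7 leave as one molecule. No bond joins two atoms that were unconnected in the reactant.

Which bonds between connected atoms differ as drawn? C4-C2 rises to a double bond, and C3-C5 rises to a double bond. C2-C3 drops to a single bond. N6-N7 rises to a triple bond.

Where does the aryl ring stand in the diene? The chain runs C4, C2, C3, C5, with C4 and C5 as its two methylene ends. The aryl ring stands on C3, an inner carbon of that chain, and C2 bears a hydrogen.

Reaction energies are differences between the separate, relaxed molecules of the two sides; only the level of the energy changes: the geometries are those of B3LYP-D3(BJ)/def2-SVP; the comparison is of electronic energies in the gas phase.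

The reaction energy of this step is -29.8 kcal/mol at B3LYP-D3(BJ)/def2-SVP, -36.0 kcal/mol at B3LYP-D3(BJ)/def2-TZVP; the shift is -6.2 kcal/mol.

Within the class, over 345 counted steps, shifts run from -6.6 kcal/mol to -5.5 kcal/mol in eight cases of ten, with a median of -6.1 kcal/mol; this step is among those counted and lies inside that span.

Given a further step of the class, take 6.1 kcal/mol off its reaction energy at B3LYP-D3(BJ)/def2-SVP to estimate the one at B3LYP-D3(BJ)/def2-TZVP, give or take 0.6 kcal/mol (how far the span above reaches from its median); that margin is on the change of level alone.

Applied to this step, the rule turns -29.8 kcal/mol into -35.9 kcal/mol (less 6.1 kcal/mol), against -36.0 kcal/mol at B3LYP-D3(BJ)/def2-TZVP, a gap of 0.1 kcal/mol, inside the margin.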